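A: In `CC(C)[C@H:8]([C:6]#[CH:2])[O:5][CH:7]=[CH2:4]>>CC(C)[CH:8]=[C:6]=[CH:2][CH2:4][CH:7]=[O:5]`, C4-C2 has to form and O5-C8 has to break.

B: Which atoms connect those two bonds in the reactant?

A: Walk along `[CH:2]#[C:6][C@H:8]([O:5][CH:7]=[CH2:4])C(C)C` from the middle. C8 carries a hydrogen, the isopropyl group, the ether oxygen O5 and the alkyne carbon C6. O5 is bonded to C7, and C7 is doubly bonded to the methylene end C4. C6 is triply bonded to C2, the terminal alkyne carbon, which bears one hydrogen.

B: Then C4 and C2 are the two ends of one chain of six atoms.

A: Yes, and the new bond joins those two ends. At the saddle point the reacting atoms form a ring of six atoms.

B: What happens to the multiple bonds along the chain?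

A: At the oxygen end, C7-O5 rises to a double bond and C4-C7 drops to a single bond, so C7 becomes an aldehyde carbon. At the alkyne end, C8-C6 rises to a double bond and C6-C2 drops to a double bond.

B: So one bond forms, one breaks, and four change order. What does that leave as the product?

A: It leaves `CC(C)[CH:8]=[C:6]=[CH:2][CH2:4][CH:7]=[O:5]`. C8, C6 and C2 make up an allene, with the isopropyl group still on C8. C4 is now a methylene group between C2 and the aldehyde carbon C7.

B: Does anything enter or leave?

A: Nothing does. The two structures are isomers, and each is neutral, with no formal charge on any atom. C8 is a stereocentre as drawn in the reactant, and the product carries no stereo mark there.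

B: How high is the barrier to this rearrangement?

A: Each number in a solvent rests on single points at the gas-phase geometries, in electronic energy at B3LYP-D3(BJ)/def2-SVP, and is set against the gas phase; the barrier is counted from the minimum at the reactant end of the path; up to 0.5 kcal/mol counts as about the same. For this rearrangement the calculation gives a barrier of 26.0 kcal/mol in the gas phase.

B: Acetonitrile raises the barrier by 0.2 kcal/mol in the conductor-like model and lowers it by 0.2 kcal/mol in SMD: both count as about the same as in the gas phase.

A: Toluene raises the barrier by 0.1 kcal/mol in the conductor-like model and lowers it by 0.6 kcal/mol in SMD: the first counts as about the same as in the gas phase.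

B: Acetonitrile and toluene leave the barrier about where the other does, 0.1 kcal/mol apart, both in the conductor-like model.

A: The charges are IAO charges. The labelled atoms as drawn are the vinyl carbons C4 and C7, the ether oxygen O5, the carbon C8 that bears the isopropyl group, and the alkyne carbons C6 and C2; at them C4-C2 forms, O5-C8 breaks, C7-O5 and C8-C6 each rise to a double bond, C4-C7 drops to a single bond and C6-C2 drops to a double bond. The labelled atoms bear about as much charge, whatever its sign, at the transition state as at the reactant end of the path. Take 100 steps computed alike whose labelled atoms bear about as much charge, signs aside, at the transition state: acetonitrile in the conductor-like model lowers the barrier in 51 of them, leaves it about the same in 33 and raises it in 16; this step is among the 33 with about the same barrier; in SMD acetonitrile leaves this step's barrier about the same.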